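Let us begin with what the forecaster could see, and what stayed hidden. On the board are the two drawn reactants, the drawn product, the list of bonds that change, and the level and medium of the question. Hidden was every computed energy, length, bond order and charge. We write the whole step out as `C[C:9](=[O:3])[C:8]#[C:1]O.[H][H]>>C[C:9]([OH:3])=[C:8]=[CH:1]O`. To fix names, partner A is `[H][H]`, which bears Ha and Hb, and partner B is `C[C:9](=[O:3])[C:8]#[C:1]O`, which bears C1, O3, C8 and C9.

We read the drawing before anything else. C9 is the carbonyl carbon, it bears a methyl group and O3, and it is joined to C8. C8 is triply bonded to C1, and C1 bears a hydroxyl group. In the product `C[C:9]([OH:3])=[C:8]=[CH:1]O` the carbon chain has two cumulated double bonds. Ha-Hb breaks. O3-Ha forms, and C1-Hb forms as well. The reacting atoms are Ha, Hb, C1, C8, C9 and O3, and they close a ring of six atoms.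

Now the reasoning from the structures alone. The forecaster reasoned that the six-electron cyclic transfer is allowed and could therefore happen in a single event. It reasoned that a price would still be paid, because the strong bond between the two hydrogens should be largely broken on the way up. The forecaster thought that the oxygen would accept a proton-like hydrogen, and that the hydroxyl group and the ketone would polarise the chain from its two ends. The transfer to C1 should then look hydride-like, and the forecaster expected this to bring the barrier below that of hydrocarbon analogues. For the geometry, the forecaster pictured the bond between the hydrogens as clearly stretched beyond its rest length. The new bond to C1 was expected to be still long at that point. The forecaster judged that the bonding in the chain would be roughly midway in its shift, and it concluded that the transition state would be central.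

We turn to the optimised saddle point, and we start with the bond that has to give way. At the outset the calculation has Ha-Hb at 0.76 Å at the reactant end of the path. On top of the climb we find Ha-Hb at 0.97 Å at the transition state. The forecast of 0.98 Å for Ha-Hb came out 0.01 Å too long, which counts as a hit.

Next we look at the carbon end of the ring. The computed geometry shows C1-Hb at 1.61 Å, and once the step is over we have C1-Hb at 1.10 Å at the product end of the path. For this contact, the blind forecast of 1.55 Å for C1-Hb at the transition state came out 0.06 Å too short, which counts as a hit.

The oxygen end completes the ring. There the structure has O3-Ha at 1.31 Å.

How far have the bonds come in terms of electrons? A word on definitions: bond orders are Wiberg bond orders in the IAO basis and charges are IAO charges, at B3LYP-D3(BJ)/def2-SVP. By that measure, Ha-Hb stands at 51% of its change in bond order at the transition state, and C1-Hb stands at 34% of its change in bond order. For the bond to oxygen, O3-Ha stands at 44% of its change in bond order. Over the set, on average the three forming and breaking bonds stand at 43% of their change in bond order. Where the saddle point lies on the path is our next question: the blind forecast that the transition state would be central holds: the saddle point is central.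

We also look at the two hydrogens themselves. Ha carries a charge of 0.02 e on Ha at the reactant end of the path and then a charge of 0.20 e on Ha at the transition state. Hb carries a charge of -0.04 e on Hb at the reactant end of the path and then a charge of -0.15 e on Hb at the transition state. Between the two molecules, partner A has given up 0.05 e of charge at the transition state.

What is left on the board is the height of the climb. Our convention for energies: the level is ωB97M-V/def2-TZVP//B3LYP-D3(BJ)/def2-SVP in the gas phase and the energies are given in electronic energy, unless something else is named; a barrier is counted from the complex of the two partners. The step as a whole comes with a reaction energy of -30.5 kcal/mol in electronic energy between the minima at the two ends of the path at ωB97M-V/def2-TZVP//B3LYP-D3(BJ)/def2-SVP in the gas phase. On the geometry's own functional we get a 36.8 kcal/mol barrier in electronic energy above the complex of the two partners at B3LYP-D3(BJ)/def2-SVP in the gas phase. A second functional returns a 44.4 kcal/mol barrier in electronic energy above the complex of the two partners at M06-2X/def2-TZVP//B3LYP-D3(BJ)/def2-SVP in the gas phase. The reference treatment yields a 41.9 kcal/mol barrier in electronic energy above the complex of the two partners at ωB97M-V/def2-TZVP//B3LYP-D3(BJ)/def2-SVP in the gas phase. Against that number, the blind forecast of 35.0 kcal/mol for the barrier in electronic energy above the complex of the two partners at ωB97M-V/def2-TZVP//B3LYP-D3(BJ)/def2-SVP in the gas phase came out 6.9 kcal/mol too low.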